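The question is which bonds change when this nitrone meets this alkyne, and how high the barrier of the step stands. In `C1CC1[N+:7](=[CH2:8])[O-:3].COC[C:9]#[CH:2]>>COC[C:9]1=[CH:2][O:3][N:7](C2CC2)[CH2:8]1`, a cyclopropyl group sits on N7 of the nitrone, two hydrogens sit on its carbon C8, and the formally negative O3 sits on N7; on the alkyne, a methoxymethyl group sits on C9 and one hydrogen on C2. The step drawn here, read from left to right, is a 1,3-dipolar cycloaddition of a nitrone to an alkyne.

The nitrone brings three reacting atoms in a row: O3, N7 and C8. N7 carries the formal positive charge and is joined to C8 by a double bond and to O3 by a single bond. The alkyne brings two reacting atoms, C9 and C2, joined by a triple bond. C2 is the terminal carbon; C9 is the internal one, and the methylene of its methoxymethyl group links it to an ether oxygen that bears a methyl group. The reaction as drawn pairs C8 with C9 and O3 with C2. Two bonds form, C8-C9 and O3-C2. C8-N7 drops to a single bond, and C9-C2 drops to a double bond. N7-O3 is drawn as a single bond on both sides of the arrow. The cyclopropyl ring and the methoxymethyl chain stand outside the list of changing bonds, and each hydrogen stays on its carbon. The product is a neutral five-membered ring of O3, N7, C8, C9 and C2, with its one double bond between C9 and C2: C8 is now a ring methylene between N7 and C9, C9 bears the methoxymethyl group, C2 bears O3 and its hydrogen, and N7 bears the cyclopropyl group.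

Gas phase, electronic energies, barriers from the separated molecules; the geometries come from B3LYP-D3(BJ)/def2-SVP. This step's barrier reads 14.7 kcal/mol at M06-2X/def2-TZVP and 13.6 kcal/mol at ωB97M-V/def2-TZVP, a move by -1.1 kcal/mol. Its class, 194 steps computed alike, has a median of -1.2 kcal/mol for that change, with eight of ten from -1.9 kcal/mol to -0.8 kcal/mol: this step lies inside that span. Add the class's median to a barrier at M06-2X/def2-TZVP: in eight of ten or more of these steps the sum lay within 0.7 kcal/mol of the barrier at ωB97M-V/def2-TZVP; on a next step of the class allow for as much. This step's own sum, 13.5 kcal/mol, misses its barrier at ωB97M-V/def2-TZVP by 0.1 kcal/mol: within the allowance; taken as it is, the barrier at M06-2X/def2-TZVP misses that at ωB97M-V/def2-TZVP by 1.1 kcal/mol; this step is one of the 194 steps counted.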